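`[Au+:4]<-1(<-[C:2](C)#[C:3]1c1cc(ccc1[NH2:1])[C@H]1c2ccccc2C(C)(C(N1)=O)C)<-[C:5]1N(C=CN1c1c(cccc1C)C)c1c(C)cccc1C>>[Au:4]([C:3]1c2cc([C@H]3c4c(C(C)(C)C(=O)N3)cccc4)ccc2[NH2+:1][C:2]=1C)<-[C:5]1N(C=CN1c1c(C)cccc1C)c1c(cccc1C)C`

Start at the far end of the drawing, with a lactam ring fused to a benzene ring and a pair of methyl groups on the carbon beside the carbonyl. The lactam carbon that bears one hydrogen and sits on the lactam nitrogen links to a second benzene ring. That ring carries the amino group N1. The ring carbon next to the one holding N1 bonds to C3, and C3 is triply bonded to C2, which ends in a methyl group. That walk brings me to the metal, Au4. An arrow in the drawing marks a ligand atom that lends electrons to the metal, and arrows from neighbouring carbons stand together for one side-on hold. Here that side-on unit is C2 and C3. The step is the attack of an ortho heteroatom on an aryl alkyne bound to gold. At the start Au4 bears a dixylyl imidazolylidene carbene. OrbMol v2 (a neural network potential) provided both geometries and energies. The system is a cation with one charge, treated without a counterion.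

Now the other side of the drawing. N1, C2, C3 and the pair of ring carbons between them make up a new ring, Au4 sits on C3, and N1 keeps its hydrogens and carries a plus charge. As the drawing has it, C2-N1 forms, and Au4-C2 breaks.

The drawing leaves some things open. How far apart are N1 and C2 at the top? How much of its hold on C2 has Au4 given up by then? Where has Au4 gone relative to C3 and C2? What happens to the bond between C3 and C2 along the way? And what does the step cost?

First, the atoms that trade partners. At the outset Au4-C2 is 2.23 Å, at the top 2.77 Å, at the finish 3.09 Å. At the top C2-N1 is 2.30 Å, at the finish 1.53 Å.

Next, the gold. At the top Au4-C3 comes to 2.09 Å; it is 2.23 Å at the outset and 2.04 Å at the finish. At the top the angle Au4-C3-C2 comes to 109°; it is 74° at the outset and 131° at the finish. The angle C5-Au4-C3 is 177° both at the top and at the finish.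

Then the old alkyne. At the outset C3-C2 is 1.23 Å, at the top 1.26 Å, at the finish 1.34 Å.

Now the energy bookkeeping. OrbMol v2 approximates ωB97M-V/def2-TZVPD, and a small network trained at that level on similar steps corrected its electronic energies. Zero-point energy is left out of the electronic energies. Gas-phase electronic energy is meant, counted from the starting form, save where noted. The step has to cross a 14.9 kcal/mol barrier in electronic energy. The path began from one initial conformer. My notes also list 15.9 kcal/mol as the free energy of activation at 298 K and one atmosphere (low modes after Grimme). The correction enters the electronic energy only, and the thermal terms are the potential's own. Counted from the start, the final form is 4.5 kcal/mol lower in electronic energy. In free energy at 298 K the end lies at 0.7 kcal/mol against the start.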